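`c1ccc(C[C@H:5]2[CH:6]=[CH:2][CH2:7]2)cc1>>c1ccc(C/[CH:5]=[CH:6]/[CH:2]=[CH2:7])cc1`

`Brc1ccc([C@H:5]2[CH:6]=[CH:2][CH2:7]2)cc1>>Brc1ccc(/[CH:5]=[CH:6]/[CH:2]=[CH2:7])cc1`

One class holds both reactions shown: taken from left to right as drawn, either one is an electrocyclic ring opening of a cyclobutene.

The single change between the two structures is the group on C5: a benzyl group in the benzyl member, a 4-bromophenyl group in the 4-bromophenyl member. On the left-hand side of each reaction stands a four-membered ring of C5, C6, C2 and C7, in which C6 and C2 carry the double bond, C7 is a methylene carbon and C5 bears the group. On the right-hand side stands an open chain of the same four carbons, running C5, C6, C2, C7, with the C5-C6 double bond drawn trans. The change of bonds is one and the same in both members. The C5-C7 bond breaks, and the ring is gone with it. C5-C6 rises to a double bond, C2-C7 rises to a double bond, and C6-C2 drops to a single bond. The group sits on C5 on both sides of each reaction, on an atom whose bonds change. In the benzyl member a methylene carbon joins C5 to the phenyl ring. In the 4-bromophenyl member a ring carbon is bonded directly to C5, and the bromine stands para to that bond.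

Both reaction energies are defined alike: the difference between the reactant and the product, each at its lowest located minimum, with the left-hand side subtracted; which member has the lower, that is the more negative, reaction energy is said only for differences above 1.0 kcal/mol; the same structures, optimised at B3LYP-D3(BJ)/def2-SVP, are used for both kinds of energy, and the harmonic frequencies come from that level; the four reaction energies are computed at B3LYP-D3(BJ)/def2-SVP for the gas phase; free energy is meant at 298.15 K, with each molecule as an ideal gas at 1 atm.

Taken in electronic energy, the reaction energy is -12.9 kcal/mol in the benzyl member's case and -17.0 kcal/mol in the 4-bromophenyl member's; the 4-bromophenyl member's reaction energy is the lower of the two, by 4.1 kcal/mol.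

In free energy the benzyl member shows a reaction energy of -14.6 kcal/mol, the 4-bromophenyl member one of -18.1 kcal/mol; the two differ by 3.5 kcal/mol, with the 4-bromophenyl member the lower.

Run the 4-bromophenyl member's reaction forwards and the benzyl member's backwards, on paper: the energy of that exchange is the 4-bromophenyl member's reaction energy less the benzyl member's.

As the kind of energy changes, the benzyl member's reaction energy shifts by -1.7 kcal/mol, the 4-bromophenyl member's by -1.1 kcal/mol; the difference was -4.1 kcal/mol and becomes -3.5 kcal/mol: a change of 0.6 kcal/mol.

Within the class (177 counted pairs from 120 reactions), this change of the kind of energy shifts a reaction energy by 1.2 kcal/mol and the difference within a pair by 0.4 kcal/mol, median sizes; in eight pairs out of ten the difference changes by at most 0.7 kcal/mol; a lower member is named in electronic energy in 114 pairs; in free energy that member stays lower in 108, gives way in none, and the call is too close in 6; this pair was itself counted for the class.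

Given a further pair from this class, take the difference as it stands in electronic energy and use that value in free energy: eight pairs out of ten stay within 0.7 kcal/mol; the lower member stays the lower in 108 of 114 pairs that can be ranked; for a single reaction energy the median shift is 1.2 kcal/mol: at least twice a difference's 0.4 kcal/mol; the 0.7 kcal/mol reflects how the differences scatter, not how accurate the harmonic treatment is.

Carried over unchanged, this pair's difference would be off by 0.6 kcal/mol, within the 0.7 kcal/mol allowed; in electronic energy as in free energy, the lower reaction energy belongs to the 4-bromophenyl member.

How often such an estimate holds was counted on some computed cases of the class; for further cases it may hold less often.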